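The forecaster could see the structures, the bonds that change, the level of theory and the medium; it could see no number of the calculation. The step set before it runs `COC(=O)[N-:5]/[N+:1](C)=[N:8]/C.C[C:7]#[C:2]C(F)F>>COC(=O)[N:5]1[N:1](C)[N:8](C)[C:2](C(F)F)=[C:7]1C`.

The step drawn here, read from left to right, is a 1,3-dipolar cycloaddition of an azimine to an alkyne.

Partner A is `C/[N:8]=[N+:1](\C)[N-:5]C(=O)OC`, which bears N1, N5 and N8, and partner B is `C[C:7]#[C:2]C(F)F`, which bears C2 and C7. The product holds a five-membered ring of three nitrogens and two carbons. N8-C2 and N5-C7 are the two bonds that form. N5 bears the ester group and N8 a methyl group, while C2 bears the difluoromethyl group and C7 a methyl group.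

What should these structures do at the two new bonds? The forecaster reasoned that the ester group would dampen N5. It judged N8 to be the more electron-rich nitrogen, probably mistakenly, since the negative charge should lie more on N5. It thought the difluoromethyl group would make C2 the more electrophilic carbon, probably also mistakenly, since such a group usually makes the far carbon, C7, the more electrophilic one. The forecaster concluded that N8 would find C2 more readily than N5 would find C7. It expected N8-C2 to be the shorter forming bond at the transition state and N5-C7 to lag. It expected both bonds to be still long there.

How hard should the crossing be? The forecaster reasoned that the alkyne would have to bend on the way to the transition state. It reasoned too that ester conjugation would stabilise partner A. The forecaster expected both effects to add to the barrier above the complex of the two partners.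

Where on the path should the transition state stand? The forecaster expected it to come early because the ring closure should be strongly exothermic.

What does the calculation give for the energy of the step? Unless something else is named, an energy here is an electronic energy at B3LYP-D3(BJ)/def2-TZVP on geometries from B3LYP-D3(BJ)/def2-SVP in the gas phase, and a barrier is counted from the complex of the two partners. Between its two ends the path carries a reaction energy in electronic energy between the minima at the two ends of the path at B3LYP-D3(BJ)/def2-TZVP//B3LYP-D3(BJ)/def2-SVP in the gas phase that comes to -38.1 kcal/mol. For the crossing itself, the calculation gives a 19.5 kcal/mol barrier in electronic energy above the complex of the two partners at B3LYP-D3(BJ)/def2-TZVP//B3LYP-D3(BJ)/def2-SVP in the gas phase. The blind forecast of 17.0 kcal/mol for the barrier in electronic energy above the complex of the two partners at B3LYP-D3(BJ)/def2-TZVP//B3LYP-D3(BJ)/def2-SVP in the gas phase came out 2.5 kcal/mol too low.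

Which orbital pair stands closer in energy? Partner A has the HOMO of partner A at -6.5 eV at B3LYP-D3(BJ)/def2-SVP and the LUMO of partner A at -2.0 eV at B3LYP-D3(BJ)/def2-SVP. Partner B has the HOMO of partner B at -7.8 eV at B3LYP-D3(BJ)/def2-SVP and the LUMO of partner B at 0.2 eV at B3LYP-D3(BJ)/def2-SVP. The gap from the HOMO of partner B to the LUMO of partner A at B3LYP-D3(BJ)/def2-SVP, 5.8 eV, is smaller than the gap from the HOMO of partner A to the LUMO of partner B at B3LYP-D3(BJ)/def2-SVP, 6.7 eV.

How long are the forming bonds at the saddle point? The optimised structure has N8-C2 at 2.15 Å at the transition state. The forecast of 2.22 Å for N8-C2 came out 0.07 Å too long, which counts as a hit. The other forming bond comes in with N5-C7 at 2.17 Å. The forecast of 2.38 Å for N5-C7 came out 0.21 Å too long. N8-C2 at the transition state, 2.15 Å, and N5-C7, 2.17 Å, are about the same. The finished ring then holds N8-C2 at 1.41 Å at the product end of the path and N5-C7 at 1.44 Å.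

What remains is the look of the transition state. The charges are IAO charges and the bond orders are of Wiberg's kind, in the IAO basis, at B3LYP-D3(BJ)/def2-SVP. The new bonds appear as N8-C2 with a bond order of 0.33 at the transition state and N5-C7 with a bond order of 0.31. Inside the partners stand N8-N1 with a bond order of 1.39 and C2-C7 with a bond order of 2.37. The two forming bonds have made 31% of their change in bond order on average. The path has a single stage, and along the path N8-C2 and N5-C7 change together. The blind forecast that the transition state would be early holds: the transition state is early.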